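Notes to self. Groups at the reacting atoms, as drawn in `C[C:8]#[N+:6][CH2-:7].C[C:5]#[C:1]Cc1ccccc1>>C[C:8]1=[N:6][CH2:7][C:5](C)=[C:1]1Cc1ccccc1`: C8 carries a methyl group, C7 is a methylene end with two hydrogens, C5 carries a methyl group, and C1 carries a benzyl group. As drawn, from left to right, this step is a 1,3-dipolar cycloaddition of a nitrile ylide to an alkyne. On the left stand two molecules. The ylide is a chain of three atoms, C8, N6 and C7, with a triple bond from C8 to N6 and a single bond from N6 to C7; N6 bears the formal plus charge and C7 the formal minus charge. The alkyne has its triple bond between C5 and C1, and the methylene of the benzyl group links C1 to a phenyl ring. On the right stands one neutral molecule with a five-membered ring of four carbons and one nitrogen. C8-C1 forms, joining the methyl-bearing end of the ylide to the benzyl-bearing alkyne carbon. C7-C5 forms, joining the methylene end of the ylide to the methyl-bearing alkyne carbon. C1-C5 drops to a double bond, now inside the ring. The carbon-nitrogen triple bond of the ylide is drawn as a double bond in the product, which makes C8 an imine carbon. No atom leaves either partner. Each reaction energy is taken between the separate, relaxed molecules of the two sides; all energies are electronic energies in the gas phase; both levels are run on one set of geometries, from B3LYP-D3(BJ)/def2-SVP. The reaction energy of this step is -92.8 kcal/mol at B3LYP-D3(BJ)/def2-SVP, -87.6 kcal/mol at B3LYP-D3(BJ)/def2-TZVP; that is a shift of +5.2 kcal/mol. Over 296 counted steps of this class, the shift has its median at +5.6 kcal/mol; +5.1 kcal/mol to +6.4 kcal/mol holds eight of ten; among those counted, this step lies inside that span. On a further step of the class, the reaction energy at B3LYP-D3(BJ)/def2-TZVP is estimated as the one at B3LYP-D3(BJ)/def2-SVP plus 5.6 kcal/mol, give or take 0.8 kcal/mol, that span's farthest reach from its median; the margin is on the shift between the two levels alone, not on how accurate either level is. This step by the rule: -92.8 kcal/mol plus 5.6 kcal/mol comes to -87.2 kcal/mol, where B3LYP-D3(BJ)/def2-TZVP gives -87.6 kcal/mol, a gap of 0.4 kcal/mol, inside the margin. On the same geometries the more reliable ωB97M-V/def2-TZVP gives this step a reaction energy of -96.7 kcal/mol.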